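Look at `C[Se@:8]([CH2:5][CH3:7])=[O:1]>>[CH2:7]=[CH2:5].C[Se:8][OH:1]`: which bonds have to be made and broken? H7-O1 has to form, while H7-C7 and C5-Se8 have to break. The step drawn here, read from left to right, is a selenoxide syn elimination. What do you have on the left? One molecule, the selenoxide `[CH3:7][CH2:5][Se@@:8](C)=[O:1]`, in which Se8 carries a methyl group, an ethyl group and O1. In that ethyl group C5 is the methylene end, bonded to Se8, and C7 is the methyl end, which holds H7. And on the right? You have two molecules: ethene `[CH2:7]=[CH2:5]`, made of C5 and C7, and `C[Se:8][OH:1]`, where Se8 carries a methyl group and O1, and O1 carries the former H7. C7-C5 rises to a double bond, and Se8-O1 drops to a single bond. How large is the ring at the transition state? You count five atoms in it: H7, O1, Se8, C5 and C7. The geometries come from B3LYP-D3(BJ)/def2-SVP and stay the same at both levels; the comparison is of electronic energies in the gas phase; by reaction energy is meant the difference between the separate, relaxed molecules of the two sides. This step's reaction energy is -0.3 kcal/mol at B3LYP/def2-SVP and 4.7 kcal/mol at B3LYP-D3(BJ)/def2-SVP, a shift of +5.0 kcal/mol; so the reaction energy changes sign with the level. In this class, with 99 steps counted, the same change of level shifts the reaction energy by +8.2 kcal/mol in the median, by +6.4 kcal/mol to +11.7 kcal/mol in eight of ten; not among those counted, this step lies under that span. As to a further step of the class, its reaction energy at B3LYP/def2-SVP plus 8.2 kcal/mol stands for the one at B3LYP-D3(BJ)/def2-SVP, usually to within 3.5 kcal/mol, that span's farthest reach from its median; what the margin covers is the shift's spread among the counted steps, not the error of either level. For this step the rule yields -0.3 kcal/mol plus 8.2 kcal/mol, that is 7.9 kcal/mol; at B3LYP-D3(BJ)/def2-SVP the calculation gives 4.7 kcal/mol; the difference, 3.2 kcal/mol, is inside the margin; since the margin is the span's longer side, a step beyond the end nearer the median can still lie inside it.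

How often such an estimate holds was counted on some computed cases of the class; for further cases it may hold less often.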